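`C/[CH:3]=[N:6]\[CH:8]=[N:4]\N`

Reading the drawing from the ends inward, a methyl group sits on C3, a single hydrogen on C8, and an amino group on N4: `C/[CH:3]=[N:6]\[CH:8]=[N:4]\N>>C[CH:3]1[N:6]=[CH:8][N:4]1N`. What is called its class here: steps of two public data sets, computed anew, whose bonds form, break and change in order between the same elements and in the same pattern as this one's.

The reactant is an open chain with no ring anywhere in it. Four atoms carry the chemistry, and they run in the order C3, N6, C8, N4. C3 is joined to N6 by a double bond, N6 to C8 by a single bond, and C8 to N4 by a double bond, so the chain holds two carbon-nitrogen double bonds linked through N6. The methyl group and the amino group stand at the two ends of that run of four. C3 bears its methyl group and one hydrogen. N6 bears nothing beyond its two neighbours, C3 and C8. C8 bears one hydrogen between its two nitrogens. N4 bears the amino group through a nitrogen-nitrogen single bond, drawn the same on both sides of the arrow. C3 and N4 are unconnected in the reactant, with N6 and C8 lying between them.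

The step joins the two ends: C3-N4 forms. C3-N6 drops to a single bond, and C8-N4 drops to a single bond as well. C8-N6 rises to a double bond. Nothing leaves the molecule and no hydrogen changes its place, so reactant and product are isomers. The product is a four-membered ring closed by the new C3-N4 bond, with its one double bond at C8-N6; C3 now bears methyl, hydrogen and two ring nitrogens, and N4 bears the amino group alongside its two ring carbons.

Geometries from B3LYP-D3(BJ)/def2-SVP; on them electronic energies in the gas phase, barriers from the minimum at the reactant end of the path. At B3LYP/def2-SVP this step's barrier is 34.6 kcal/mol, at B3LYP-D3(BJ)/def2-SVP 34.2 kcal/mol: a move by -0.4 kcal/mol. Eight of ten of the 33 steps of its class computed alike show a move between -0.5 kcal/mol and +0.1 kcal/mol, with a median of -0.2 kcal/mol: this step lies inside that span. Between B3LYP/def2-SVP and B3LYP-D3(BJ)/def2-SVP the class's median move is small, -0.2 kcal/mol: on a next step of this class computed alike it is the allowance that counts: 0.3 kcal/mol around the barrier at B3LYP/def2-SVP with the median added, as in eight of ten or more of these steps. On this step itself 34.6 kcal/mol with the median added gives 34.4 kcal/mol, 0.2 kcal/mol from the 34.2 kcal/mol at B3LYP-D3(BJ)/def2-SVP: within that allowance; taken as it is, the barrier at B3LYP/def2-SVP misses that at B3LYP-D3(BJ)/def2-SVP by 0.4 kcal/mol; this step is one of the 33 steps counted.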